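`C[C@@H:4]1CN(C(=O)c2cc3c(cccc3)o2)C[C@@H:2](C)[N:5]1[C:3](=[O:1])[NH:6]c1ccc(cc1)[N+]([O-])=O`

The part that moves is the bond C3-N5, which joins the urea carbonyl carbon to a nitrogen of a piperazine ring: `C[C@@H:4]1CN(C(=O)c2cc3c(cccc3)o2)C[C@@H:2](C)[N:5]1[C:3](=[O:1])[NH:6]c1ccc(cc1)[N+]([O-])=O`

The motion is a rotation around the carbon-nitrogen bond in a urea. C3 carries O1 and N6, and N6 bears a nitrophenyl group, while N5 sits in the ring between C2 and C4, each of which carries a methyl group, and the far ring nitrogen bears a benzofuran carbonyl group. The origin of energies and geometries is OrbMol v2, which is a neural network potential.

The forecaster, given the structures, the kind of step and a remark on the starting form and no number, read C2 and C4 as having the same handedness, which put the two methyl groups trans across the ring and gave it a near symmetry axis through N5 and the far nitrogen. A half turn of the urea therefore seemed to swap C2 and C4 in almost identical surroundings, with only the distal benzofuran amide and any ring asymmetry telling the ends apart. The forecaster judged that the end would lie almost level with the start, a shade above it if the ring conformer held. It traced the barrier to the loss of donation from the nitrogen lone pair into C3. The nitrophenyl group made N6 a poorer donor, which gave N5 a stronger hold on the carbonyl and pushed the barrier up, while crowding from both methyl groups already strained the starting form and eased at the saddle point, which pulled it down. It settled on a moderate barrier, somewhat under that of an unhindered amide. At the saddle point it pictured N5 turning pyramidal and C3-N5 stretching almost to a single bond.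

The calculation gives the following path. C4 and C2 trade places: C4 is on the side of O1 at the outset, C2 at the finish. The torsion angle O1-C3-N5-C4 is about 10° at the outset, 52° at the top and about 120° at the finish. At the top the torsion O1-C3-N5-C2 comes to -79°; it is about -135° at the outset and about -15° at the finish. At the top C4 and C2 straddle the carbonyl plane and lean toward O1. OrbMol v2 was fitted to ωB97M-V with def2-TZVPD. C3-N5 is 1.39 Å at the outset, 1.43 Å at the top and 1.40 Å at the finish. For the axis at the transition state the guess stood at 1.46 Å, 0.03 Å too long. At the outset the angle sum at N5 is 351°, at the top about 340°, at the finish 342°. C3-O1 is 1.22 Å at the outset, 1.21 Å at the top and 1.21 Å at the finish, and C3-N6 runs from 1.38 Å through 1.37 Å at the top to 1.38 Å.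

The measure is gas-phase electronic energy, from the starting form. The rotation crosses a barrier of 2.5 kcal/mol. The path was followed from a single starting conformer. The guess for the barrier, 11.0 kcal/mol, proved 8.5 kcal/mol too high. The end lies 1.7 kcal/mol below the start, which leaves 4.2 kcal/mol for the reverse step. The forecast of 0.3 kcal/mol for end minus start lay 2.0 kcal/mol too high. Only one of the two paths over the top was followed.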